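Notes to self, this step: `n1c(OC)n(C(CC)CC)c2nc(C#C)c[n:4]c12.[CH3:7][Br:6]>>C(C(CC)n1c2c(nc1OC)[n+:4]([CH3:7])cc(n2)C#C)C.[Br-:6]`.

Look at the reacting atoms first. N4 is a ring nitrogen with no substituent in the reactant. One of its ring neighbours is a carbon bearing a hydrogen, and the other is a ring-fusion carbon. The ethynyl group stands on the next ring atom past that hydrogen-bearing carbon. The six-membered ring is fused to a five-membered ring. That ring has a methoxy group on the carbon between its two nitrogens, and one of those nitrogens carries a branched five-carbon alkyl group. On the other partner, C7 has three hydrogens and Br6, and nothing else.

The step is a halide displacement at carbon by a pyridine-type nitrogen.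

Two bonds change, both at C7: N4-C7 forms and C7-Br6 breaks. In the product N4 carries a positive formal charge and Br6 is a bromide anion.

Open questions: how stretched is C7-Br6 at the saddle point, and how long is N4-C7 there? How far has each bond changed? Do N4 and Br6 stand on opposite sides of C7? Which partner gives electrons? How high is the barrier?

Reference lengths: in the reactant the calculation finds C7-Br6 at 1.94 Å at the path's start; in the product it has N4-C7 of length 1.49 Å at the product end of the path.

The saddle point shows lengths of 1.88 Å for N4-C7 and 2.52 Å for C7-Br6 at the saddle, with an angle N4-C7-Br6 of 179° at the saddle point.

One convention for my notes: GFN2-xTB supplied both the charges and the Wiberg bond orders. Now the two bonds at the transition state: the transition state has N4-C7 with a bond order of 0.46 in the transition structure and C7-Br6 with a bond order of 0.46.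

Who gives electrons? The substrate has given up charge at the saddle point, and the bromomethane has taken up charge at the saddle point.

That leaves the height. Gas-phase free energy (low modes after Grimme, 1 atm and 298 K) is meant, counted from the complex of both partners, unless noted. Coordinates and energies were computed with OrbMol v2, which is a neural network potential. For this step the computation gives a barrier that comes to 35.2 kcal/mol. The path began from one initial conformer. The potential approximates ωB97M-V/def2-TZVPD.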